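What did the forecaster have to go on? The drawn structures, the list of bonds that change, the level of theory and the medium. What it lacked was every energy, every length and every bond order of the calculation.

The structures themselves say this much. The reactant is `C[C:4](N)([CH3:5])[CH2:3]N[CH:8]=[CH2:9]`, and it goes over into two molecules, `C[C:4](N)=[CH2:5]` and `N1[CH:8]([CH3:9])[CH2:3]1`. H5 sits on the methyl carbon C5, which is bonded to C4. C4 also carries an amino group, a second methyl group and the methylene carbon C3. C3 is joined through a nitrogen atom to C8, and C8 is doubly bonded to C9. For the products to appear, C5-H5 breaks and C9-H5 forms, C4-C3 breaks and C3-C8 forms. C4-C5 rises to a double bond, and C8-C9 drops to a single bond. C3 and C8 already share the nitrogen atom, so the new carbon-carbon bond closes a ring of three atoms in the second product. The reacting atoms H5, C5, C4, C3, C8 and C9 lie on a ring of six.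

From here the forecaster reasoned toward a barrier. It argued that giving up a carbon-carbon single bond at a fully substituted carbon while closing a three-membered ring should make the reaction markedly endothermic. It expected the cyclic arrangement to be geometrically awkward as well, since the small triangle would have to close while the hydrogen crosses on the opposite side of the ring. The forecaster thought that the amino group on C4 would help the new double bond somewhat. On balance it expected a barrier well above that of an ordinary ene reaction. The forecaster concluded that an endothermic step should have a transition state that looks like the products, and that the position would be late. Accordingly it expected C3-C8 to be fairly short there, and it expected C5-H5 to be substantially stretched, with the hydrogen well on its way to C9.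

What has to be known to test this? The geometry of the saddle point comes before any energy. How close have C3 and C8 come? The optimised structure has C3-C8 measuring 1.78 Å at the transition state, against C3-C8 measuring 1.49 Å at the product end of the path. The blind forecast of 2.15 Å for C3-C8 at the transition state was 0.37 Å too long.

And where is the hydrogen? The same structure shows C5-H5 measuring 1.19 Å, set beside C5-H5 measuring 1.10 Å at the reactant end of the path. On that length, the blind forecast of 1.45 Å for C5-H5 at the transition state was 0.26 Å too long. Toward its new partner the hydrogen stands with C9-H5 measuring 1.72 Å, and the skeleton bond that is given up appears as C4-C3 measuring 2.44 Å.

Lengths alone leave open how much of each bond is there. For that a convention is needed: the charges are IAO charges and the bond orders are of Wiberg's kind, in the IAO basis, at B3LYP-D3(BJ)/def2-SVP. On this count C4-C3 has made 70% of its change in bond order at the transition state, and C3-C8 has made 58% of its change in bond order. For the two bonds to hydrogen, C5-H5 has made 25% of its change in bond order, and C9-H5 has made 22% of its change in bond order. As to sequence, along the path C4-C3 changes before C5-H5, while along the path C5-H5 and C9-H5 change together. Along the path the bonds change in one stage. What moves at the very top? The saddle point has a single imaginary frequency of 646i cm-1, and C9-H5 makes up 50% of the stretching of the four forming and breaking bonds in the imaginary mode.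

Where, then, does the saddle point stand between the two ends? On average the four forming and breaking bonds stand at 44% of their change in bond order at the transition state. The blind forecast that the transition state would be late does not hold: the saddle point is central.

The energies remain, and they need their own convention: unless something else is named, an energy here is an electronic energy at ωB97M-V/def2-TZVP on geometries from B3LYP-D3(BJ)/def2-SVP in the gas phase, and a barrier is counted from the minimum at the reactant end of the path. How do the two ends compare? The computed answer is a reaction energy of 24.8 kcal/mol in electronic energy between the minima at the two ends of the path at ωB97M-V/def2-TZVP//B3LYP-D3(BJ)/def2-SVP in the gas phase. How high is the top? The calculation finds a barrier in electronic energy above the minimum at the reactant end of the path at ωB97M-V/def2-TZVP//B3LYP-D3(BJ)/def2-SVP in the gas phase that comes to 96.4 kcal/mol. For this height, the blind forecast of 72.0 kcal/mol for the barrier in electronic energy above the minimum at the reactant end of the path at ωB97M-V/def2-TZVP//B3LYP-D3(BJ)/def2-SVP in the gas phase was 24.4 kcal/mol too low.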